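The bonds to be made and broken are read from the labelled reaction `C[Si](C)(C)C[CH2:8][CH2:2][S@:6](C)=[O:7]>>C[S:6][OH:7].C[Si](C)(C)C[CH:8]=[CH2:2]`. As drawn, from left to right, this step is a sulfoxide syn elimination. The H8-O7 bond forms, while the H8-C8 and C2-S6 bonds break, all in the same step. The reactant `C[S@:6](=[O:7])[CH2:2][CH2:8]C[Si](C)(C)C` is a sulfoxide: its stereogenic sulfur S6 carries a methyl group, the oxygen O7 and the methylene carbon C2. C2 is bonded to C8, and C8 bears H8, a second hydrogen and a methylene group that links it to the silicon of a trimethylsilyl group. H8 passes from C8 to O7, and C2 leaves S6. The sulfur-containing product `C[S:6][OH:7]` is methanesulfenic acid, in which O7 stands between S6 and H8 as a hydroxyl group on sulfur. The S6-O7 bond drops to a single bond in that acid, and the C8-C2 bond rises to a double bond in the second product `[CH2:2]=[CH:8]C[Si](C)(C)C`, allyltrimethylsilane, where C2 is the terminal methylene carbon of the alkene and C8 bears the methylene group attached to silicon. Every barrier is taken from the reactant at its lowest located minimum; the barriers told here are electronic energies, all at B3LYP-D3(BJ)/def2-SVP; the structures are the gas-phase ones throughout, and a solvent model is laid on them in single-point calculations. For this step a barrier of 27.1 kcal/mol in a conductor-like polarizable continuum model of acetonitrile stands beside one of 26.2 kcal/mol in the SMD (solvation model based on density) continuum model of acetonitrile; the shift with the change of model is -0.9 kcal/mol. With 96 steps of this class counted, a median shift of -0.8 kcal/mol is found, and a span of -1.0 kcal/mol to -0.4 kcal/mol for eight of ten; this step belongs to those counted and lies within that span. Turning to a further step of this class, the barrier in the SMD model of acetonitrile is estimated as the one in the conductor-like model of acetonitrile less 0.8 kcal/mol, in most cases within 0.4 kcal/mol, the span's greatest distance from the median; the margin is on the shift alone, not on how true either model is. Carried out on this step, the rule gives 27.1 kcal/mol less 0.8 kcal/mol, that is 26.3 kcal/mol, while the SMD model of acetonitrile gives 26.2 kcal/mol; the gap, 0.1 kcal/mol, lies inside the margin; the barrier in the conductor-like model of acetonitrile, left as it is, lies 0.9 kcal/mol from the value computed in the SMD model of acetonitrile.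

How often such an estimate holds was counted on some computed cases of the class; for further cases it may hold less often.

On the same geometries the more reliable ωB97M-V/def2-TZVP puts this step's gas-phase barrier 10.4 kcal/mol higher than B3LYP-D3(BJ)/def2-SVP does.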